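The forecaster's first thought on seeing `FC(F)(F)/[C:9](=[CH:5]\CCC[CH:6]=[CH2:1])[CH:8]=[CH2:7]>>FC(F)(F)[C:9]1=[CH:8][CH2:7][CH2:1][C@@H:6]2CCC[C@@H:5]21` concerned the trifluoromethyl group on C9, the inner carbon of the conjugated unit. The step drawn here, read from left to right, is an intramolecular Diels-Alder reaction. In the reactant, C5 is doubly bonded to C9, C8 is doubly bonded to C7, and C6 is doubly bonded to the terminal carbon C1. Three saturated carbons link C5 to C6. Two new bonds form, C5-C6 and C7-C1. C9-C8 rises to a double bond, while C5-C9, C8-C7 and C6-C1 drop to single bonds. The product carries a six-membered ring fused to a five-membered ring, and the trifluoromethyl group stands on the remaining double bond.

The forecaster reasoned that this group would pull electrons from the conjugated unit without conjugating into it. It assumed that the vinyl partner would stay a plain unactivated alkene. The forecaster concluded that no strong pairing of donor and acceptor would arise, so the barrier should stay at the height typical of an unactivated pair. The tether was thought to help by holding the two partners near each other. The forecaster also expected the tether to bend at the transition state and to bring the substituents at C5 and C6 into contact. It judged that these factors would set the barrier.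

The two new bonds were expected to be unequal. The forecaster argued that C5-C6 would be the longer one, since it would join two substituted carbons on the constrained side of the tether. It reasoned that the inductive pull of the trifluoromethyl group on neighbouring C9 would make C5 the less nucleophilic end of the conjugated unit. The forecaster expected C7-C1 between the two terminal methylene carbons to form more readily and to be the shorter bond. Both distances were expected to lie well between the reactant separation and the product single bond, so the transition state should be central.

The first question is the height of the climb. The level is ωB97M-V/def2-TZVP//B3LYP-D3(BJ)/def2-SVP in the gas phase, the energies are given in electronic energy and a barrier is counted from the reactant at its lowest located minimum, unless something else is named. The calculation gives a 23.9 kcal/mol barrier above the reactant at its lowest located minimum, in electronic energy at ωB97M-V/def2-TZVP//B3LYP-D3(BJ)/def2-SVP in the gas phase. The blind forecast of 27.0 kcal/mol for the barrier in electronic energy above the reactant at its lowest located minimum at ωB97M-V/def2-TZVP//B3LYP-D3(BJ)/def2-SVP in the gas phase was 3.1 kcal/mol too high. For the step as a whole, the computed outcome is a reaction energy that comes to -43.9 kcal/mol between the reactant and the product, each at its lowest located minimum, in electronic energy at ωB97M-V/def2-TZVP//B3LYP-D3(BJ)/def2-SVP in the gas phase.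

How far apart are the reacting carbons at the transition state? The optimised structure has C5-C6 measuring 2.34 Å at the transition state. The forecast of 2.30 Å for C5-C6 was 0.04 Å too short, which counts as a hit. At the terminal carbons, the same structure has C7-C1 measuring 2.19 Å. The forecast of 2.18 Å for C7-C1 was 0.01 Å too short, which counts as a hit. The path closes with C5-C6 measuring 1.55 Å at the product end of the path and C7-C1 measuring 1.53 Å.

Lengths alone leave open how much bonding has developed at the saddle point, and bond orders address that question. By bond order is meant the Wiberg bond order in the IAO basis, by charge the IAO charge, at B3LYP-D3(BJ)/def2-SVP. Between the reacting carbons, the calculation arrives at a C5-C6 bond order of 0.31 at the transition state and a C7-C1 bond order of 0.39. Along the conjugated unit, the computed structure has a C9-C8 bond order of 1.34, a C5-C9 bond order of 1.47 and a C8-C7 bond order of 1.50. The vinyl group contributes a C6-C1 bond order of 1.53. Along the path the bonds change in one stage. How far have the two new bonds come at the saddle point? C5-C6 stands at 31% of its change in bond order at the transition state, and C7-C1 stands at 38% of its change in bond order. On average the two forming bonds stand at 35% of their change in bond order. The blind forecast that the transition state would be central does not hold: the transition state is early.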